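`N#C[C:8]1=[C:5](C#N)[C@:7]2(c3ccccc3)[CH:10]=[CH:6][C@H:4]1[CH2:1][CH2:11]2`

A: Read the drawn structures. C7 carries the aryl group and one end of the two-carbon bridge, and C4 carries a hydrogen and the other end. C5 and C8 each carry a cyano group, C5 next to C7 and C8 next to C4. Two bonds break, C7-C11 and C4-C1, and C1 and C11 leave as ethylene.

B: And the one change?

A: The phenyl member is `N#C[C:8]1=[C:5](C#N)[C@:7]2(c3ccccc3)[CH:10]=[CH:6][C@H:4]1[CH2:1][CH2:11]2`, and the 3,5-difluorophenyl member is `N#C[C:8]1=[C:5](C#N)[C@:7]2(c3cc(F)cc(F)c3)[CH:10]=[CH:6][C@H:4]1[CH2:1][CH2:11]2`. The varied group stands on C7, an atom that loses a bond. The fluorines sit at the two meta positions of that aryl ring, away from the reacting atoms.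

B: What would one expect from those structures alone?

A: The forecaster reasoned that meta fluorines would lack conjugation with the attachment carbon. It expected their influence on the breaking bond to be small. It thought a remote, weakly withdrawing group would barely change the barrier. It expected the two barriers to be the same, and it guessed that the 3,5-difluorophenyl member would come out marginally lower. Unless something else is named, an energy here is an electronic energy at ωB97M-V/def2-TZVP on geometries from B3LYP-D3(BJ)/def2-SVP in the gas phase, and a barrier is counted from the reactant at its lowest located minimum. On the two barriers, the blind forecast that the two barriers would come out about the same does not hold: the barrier in electronic energy above the reactant at its lowest located minimum at ωB97M-V/def2-TZVP//B3LYP-D3(BJ)/def2-SVP in the gas phase for the phenyl member, 35.0 kcal/mol, is lower than that for the 3,5-difluorophenyl member, 36.7 kcal/mol. The blind forecast of 0.3 kcal/mol for the gap between the two barriers in electronic energy above the reactant at its lowest located minimum at ωB97M-V/def2-TZVP//B3LYP-D3(BJ)/def2-SVP in the gas phase came out 1.4 kcal/mol too small.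

B: Stated from one member to the other?

A: In the calculation, the barrier in electronic energy above the reactant at its lowest located minimum at ωB97M-V/def2-TZVP//B3LYP-D3(BJ)/def2-SVP in the gas phase of the 3,5-difluorophenyl member lies 1.7 kcal/mol above that of the phenyl member.

B: The varied group stands on C7. The bonds to ask about are C7-C11, then C4-C1. What do the transition states show?

A: The charges are IAO charges and the bond orders are of Wiberg's kind, in the IAO basis, at B3LYP-D3(BJ)/def2-SVP. For the lengths, C4-C1 at the transition state of the phenyl member, 2.02 Å, is shorter than C7-C11, 2.19 Å. C7-C11 at the transition state of the 3,5-difluorophenyl member, 2.19 Å, is longer than C4-C1, 2.01 Å.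

B: And the charges on C7, C4, C1 and C11?

A: The two members are about the same in the C7-C11 distance, the C4-C1 distance, the charge on C7, the charge on C4, the charge on C1 and the charge on C11, all at the transition state.

B: Where on the path does the saddle point sit?

A: The transition state is central in both members.

B: Each step ends in ethylene and a benzene ring with two cyano groups and the aryl group, `N#Cc1cccc(-c2ccccc2)c1C#N` and `N#Cc1cccc(-c2cc(F)cc(F)c2)c1C#N`. What energy does that end have?

A: The reaction energy in electronic energy between the separate, relaxed molecules of the two sides at ωB97M-V/def2-TZVP//B3LYP-D3(BJ)/def2-SVP in the gas phase for the phenyl member, 3.1 kcal/mol, and that for the 3,5-difluorophenyl member, 3.9 kcal/mol, are about the same.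

B: One more look, at the level that gave the geometries. How do the barriers stand there?

A: The barrier in electronic energy above the reactant at its lowest located minimum at B3LYP-D3(BJ)/def2-SVP in the gas phase for the 3,5-difluorophenyl member, 30.1 kcal/mol, is higher than that for the phenyl member, 28.2 kcal/mol.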